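The bond to be made and the bond to be broken both end at silicon in `C[N:8]([SiH3:7])[C:6](c1ccc(Cl)cc1)=[O:4]>>C/[N:8]=[C:6](\c1ccc(Cl)cc1)[O:4][SiH3:7]`: Si7-O4 forms and Si7-N8 breaks. As drawn, from left to right, this step is a 1,3-shift of a silyl group from nitrogen to oxygen. The reactant is an amide. Its carbonyl carbon, C6, is double-bonded to O4 and single-bonded to N8, and it carries a para-chlorophenyl group as its third substituent. Its nitrogen, N8, bears a methyl group and the silyl group besides C6, and it has no hydrogen. Si7 carries three hydrogens, and N8 is its fourth neighbour. O4 has C6 as its one neighbour.

The product is a silyl imidate with the same atoms in a new arrangement. The sequence N8, C6, O4 stays connected, and the silyl group now stands at its other end. O4 therefore has two neighbours, C6 and Si7, and N8 has two, C6 and the methyl carbon. Silicon again has four neighbours: its three hydrogens and O4.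

The change of partner at silicon comes with a change in the bonds of the chain between the two heteroatoms. N8-C6 rises to a double bond. C6-O4 drops to a single bond. The double bond of the drawing thus passes from the carbon-oxygen pair to the carbon-nitrogen pair, while C6 keeps its three neighbours. Neither structure carries a formal charge.

Four atoms are therefore involved in the bond changes: Si7, N8, C6 and O4. The groups around them stay as drawn on both sides. The methyl group remains on N8, the para-chlorophenyl group remains on C6, and the chlorine remains on the aryl ring, para to the ring carbon attached to C6. Silicon is the one atom that changes its partner, moving from the nitrogen end of the chain to the oxygen end within this single step.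

How far a bond has come means the share that it has made of its change in Wiberg bond order between the path's two ends; energies are electronic, at B3LYP-D3(BJ)/def2-SVP, in the gas phase, counted from the minimum at the reactant end of the path. This step's barrier is 11.6 kcal/mol and its reaction energy +4.7 kcal/mol. The saddle point has Si7-O4 at 1.92 Å (bond order 0.46) and Si7-N8 at 2.01 Å (bond order 0.47). 53%: so far, on the mean, the two forming and breaking bonds have come at the saddle point; over 90 steps of the class, computed alike, the median is 50%, and the middle eight tenths run from 47% to 55%: this step lies inside that span. These steps split at their median reaction energy, +4.7 kcal/mol: the less uphill half has its saddle points at a median of 49%, the other half at 52%: in this class the bonds have come less far at the saddle points of the less uphill steps; this step is of the less uphill half. Three classes, computed alike and ordered by their median reaction energies, each with that median and, behind it, the median of how far the bonds have come at its saddle points: a 1,3-dipolar cycloaddition of a sulfine (a thiocarbonyl oxide) to an alkyne, 633 steps: -56.9 kcal/mol, 30%; a loss of carbon dioxide from a beta-lactone ([2+2] cycloreversion to an alkene), 170 steps: -14.9 kcal/mol, 59%; this step's class, 90 steps: +4.7 kcal/mol, 50%. A next step of this step's class has 5 points to allow for around the class's median: eight of ten or more of its steps keep within that; less far the less uphill that next step is. At the more reliable ωB97M-V/def2-TZVP the median reaction energy for the 1,3-dipolar cycloaddition of a sulfine to an alkyne would be about -49 kcal/mol in place of -56.9 kcal/mol.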